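The cyclopropyl member: `CC(C)/[CH:2]=[S+:3]/[O-:8].C1CC1[CH:7]=[CH2:4]>>CC(C)[C@@H:2]1[S:3][O:8][CH2:4][C@H:7]1C1CC1`

The isopropoxy member: `CC(C)/[CH:2]=[S+:3]/[O-:8].CC(C)O[CH:7]=[CH2:4]>>CC(C)O[C@H:7]1[C@H:2](C(C)C)[S:3][O:8][CH2:4]1`

Taken from left to right as drawn, the one reaction is a 1,3-dipolar cycloaddition of a sulfine (a thiocarbonyl oxide) to an alkene and so is the other.

The cyclopropyl member carries a cyclopropyl group on C7, and the isopropoxy member carries an isopropoxy group there. Two molecules stand on the left-hand side of each reaction. One is the sulfine, with an isopropyl group on C2, a double bond C2-S3, a positive formal charge on S3 and a negative formal charge on O8. The other is an alkene with the double bond C7-C4, in which C4 is the methylene end. One molecule stands on the right-hand side: a saturated five-membered ring of C2, S3, O8, C4 and C7, with no formal charges. In both reactions, C2-C7 forms between the sulfine carbon and the substituted alkene carbon, and O8-C4 forms between the sulfine oxygen and the methylene end. C2-S3 drops to a single bond, and C7-C4 drops to a single bond. On each side the changed group sits on C7, an atom whose bonds change: an alkene carbon on the left-hand side, and on the right-hand side a ring carbon bonded to C2 and C4. The cyclopropyl member joins C7 to a carbon of a three-membered ring, the isopropoxy member to an oxygen.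

For both members the reaction energy is taken between the separate, relaxed molecules of the two sides, right-hand side less left-hand side; which member has the lower, that is the more negative, reaction energy is said only for differences above 1.0 kcal/mol; reactants and products keep the structures optimised at B3LYP-D3(BJ)/def2-SVP, at whichever level their energy is computed; gas phase and electronic energy are common to the four reaction energies.

At B3LYP/def2-SVP the cyclopropyl member shows a reaction energy of -34.3 kcal/mol, the isopropoxy member one of -31.3 kcal/mol: the cyclopropyl member is lower in reaction energy by 3.0 kcal/mol.

The cyclopropyl member has a reaction energy of -43.5 kcal/mol at B3LYP-D3(BJ)/def2-SVP, the isopropoxy member one of -39.6 kcal/mol; the difference comes to 3.9 kcal/mol, and the lower value belongs to the cyclopropyl member.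

Subtracting the cyclopropyl member's reaction energy from the isopropoxy member's gives the energy of a formal exchange: the isopropoxy member's reaction forwards, the cyclopropyl member's backwards.

As the level changes, the cyclopropyl member's reaction energy shifts by -9.2 kcal/mol, the isopropoxy member's by -8.3 kcal/mol; that takes the difference from +3.0 kcal/mol to +3.9 kcal/mol: a change of 0.9 kcal/mol.

Within the class (480 counted pairs from 376 reactions), a pair's difference changes by a median of 0.5 kcal/mol, against 9.4 kcal/mol for a reaction energy alone, both as sizes; in eight pairs out of ten the change is 1.2 kcal/mol or less; 372 pairs can be ranked at B3LYP/def2-SVP, and at B3LYP-D3(BJ)/def2-SVP the ranking is unchanged in 347, reversed in none and lost, as too close, in 25; this pair is part of that count.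

On a further pair from this class, the difference at B3LYP/def2-SVP serves as the estimate at B3LYP-D3(BJ)/def2-SVP, to within 1.2 kcal/mol eight times out of ten; in 347 of the 372 ranked pairs the lower member stays the same; for a single reaction energy the median shift is 9.4 kcal/mol, two times the difference's 0.5 kcal/mol or more; agreement between the two settings is counted; the accuracy of either level is a separate matter.

Held against that rule, this pair's difference changes by 0.9 kcal/mol, within the rule's 1.2 kcal/mol; at B3LYP/def2-SVP as at B3LYP-D3(BJ)/def2-SVP, the lower reaction energy belongs to the cyclopropyl member.

How often such an estimate holds was counted on some computed cases of the class; for further cases it may hold less often.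

The def2-SVP basis is too small for the bonds of oxidised sulfur. With the geometries unchanged, a better level, ωB97M-V/def2-TZVP, gives reaction energies of -35.2 kcal/mol for the cyclopropyl member and -31.1 kcal/mol for the isopropoxy member.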